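`C1CC([C@H:9]([O:8][CH:5]=[CH2:6])[CH:1]=[CH2:3])C1`

On C9 of the ether `[CH2:6]=[CH:5][O:8][C@H:9]([CH:1]=[CH2:3])C1CCC1` stand four groups: the oxygen O8, the alkene carbon C1, a hydrogen and a cyclobutyl group, a ring of four carbons attached through one of its ring carbons. C9 is a stereocentre as drawn. C1 carries a hydrogen and is doubly bonded to C3, a terminal methylene carbon. On the other side of O8 lies C5, which also carries a hydrogen and is doubly bonded to C6, a second terminal methylene carbon. With its labels the molecule reads `C1CC([C@H:9]([O:8][CH:5]=[CH2:6])[CH:1]=[CH2:3])C1`. The reacting atoms thus form an open chain running C3, C1, C9, O8, C5, C6, and the cyclobutyl group on C9 is the only carbon substituent on that chain.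

In the step `C1CC([C@H:9]([O:8][CH:5]=[CH2:6])[CH:1]=[CH2:3])C1>>C1CC(/[CH:9]=[CH:1]/[CH2:3][CH2:6][CH:5]=[O:8])C1`, a new bond C6-C3 forms between the two methylene ends, and O8-C9 breaks. C5-O8 rises to a double bond and C6-C5 drops to a single bond. C9-C1 rises to a double bond and C1-C3 drops to a single bond. At the transition state the reacting atoms form a ring of six atoms, in a chair shape.

The product `[O:8]=[CH:5][CH2:6][CH2:3]/[CH:1]=[CH:9]/C1CCC1` is an aldehyde with an unbranched chain of five carbons. C5 bears the oxygen O8 and its hydrogen, then come the methylene carbons C6 and C3, then the alkene carbons C1 and C9. The cyclobutyl group stays on C9, which now carries one hydrogen and belongs to a double bond drawn in the (E) form. The stereocentre at C9 is gone, and the ring of four carbons is unchanged.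

43 reactions that we have computed ourselves make up a card of this reaction's class: each, as drawn, a Claisen-type [3,3]-sigmatropic rearrangement of an allyl vinyl or allyl aryl ether, sulfide or amine, each with a path that joins its two ends; all of them are computed here along the path that passes through a chair-shaped saddle point and forms the new stereogenic double bond in the (E) form, and start from a 4-substituted allyl vinyl ether. Energies are electronic energies at ωB97M-V/def2-TZVP//B3LYP-D3(BJ)/def2-SVP in the gas phase; a barrier counts from the minimum at the reactant end of the path. The card's barriers have a median of 29.3 kcal/mol; eight of ten lie between 27.7 kcal/mol and 30.9 kcal/mol. Tried on its own members, each left out in turn, the median of the others misses the calculated barrier by 1.2 kcal/mol on the mean; 86% of these estimates lie within two kcal/mol. This reaction's own estimate, made without it, is 29.3 kcal/mol. The barrier from the calculation itself is 30.6 kcal/mol. Against the card's middle eight tenths this barrier lies inside the span. At 1.3 kcal/mol too low, the estimate's miss is about as large as the card's mean error of 1.2 kcal/mol. At the saddle point, for C6-C3 eight of ten of the card's reactions have 2.38 Å to 2.52 Å, the card estimates 2.48 Å, and the calculation gives 2.40 Å; for O8-C9 eight of ten of the card's reactions have 1.92 Å to 1.97 Å, the card estimates 1.95 Å, and the calculation gives 1.95 Å. As judged by how far its bonds have changed, the saddle point is central.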